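Start with the drawing: `FC(F)(F)[S@:4]([S:8][CH3:9])=[O:1]` has a trifluoromethyl group and a double-bonded O1 on S4, drawn with defined stereochemistry. S4 is also bonded to S8, and S8 carries a methyl group through C9, with H9 among its hydrogens. The step as drawn: `FC(F)(F)[S@:4]([S:8][CH3:9])=[O:1]>>[CH2:9]=[S:8].FC(F)(F)[S:4][OH:1]`. As drawn, from left to right, this step is a syn elimination of a thiosulfinate over five centres, giving a thiocarbonyl compound and a sulfenic acid. Two bonds break and one forms: H9-C9 and S8-S4 break, and the new bond is H9-O1. C9-S8 rises to a double bond, and S4-O1 drops to a single bond. Two molecules result: `[CH2:9]=[S:8]`, with a methylene end on S8, and `[OH:1][S:4]C(F)(F)F`, where S4 now has two neighbours, the trifluoromethyl carbon and O1, and O1 bears the former H9. At the saddle point the reacting atoms form a ring of five atoms. B3LYP-D3(BJ)/def2-SVP, gas phase, for energies, geometries and harmonic frequencies alike; in this class one molecule passes through the saddle point, and both barriers count from the reactant at its lowest located minimum. The energy that vibrations keep at absolute zero, the zero-point energy, differs between starting point and saddle point: that difference is added to the electronic barrier. This step has an electronic barrier of 17.9 kcal/mol; with zero-point energy it stands at 14.5 kcal/mol: a correction of -3.4 kcal/mol. Four in five of 32 counted steps of the class show a correction from -3.7 kcal/mol to -3.3 kcal/mol, median -3.6 kcal/mol; this step's correction lies inside that range. A margin of 0.3 kcal/mol around the electronic barrier less 3.6 kcal/mol took in at least four in five of these steps: keep it for a further step. The rule's answer for this step is 14.3 kcal/mol, the calculated barrier 14.5 kcal/mol; they part by 0.2 kcal/mol: inside the margin. A basis as small as def2-SVP describes oxidised sulfur poorly. B3LYP-D3(BJ)/def2-SVP puts this step's electronic barrier too low: on the same geometries ωB97M-V/def2-TZVP gives 29.4 kcal/mol.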